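On the left of `Clc1cccc([N:5]=[N+:3]=[N-:2])c1.C[C:1]#[C:6]Br>>C[c:1]1[n:5](-c2cccc(Cl)c2)[n:3][n:2][c:6]1Br`, a chlorophenyl ring stands on N5, a methyl group on C1 and a bromine atom on C6. The step drawn here, read from left to right, is a 1,3-dipolar cycloaddition of an azide to an alkyne. The azide `[N-:2]=[N+:3]=[N:5]c1cccc(Cl)c1` is a benzene ring carrying a chlorine atom and, meta to it, a chain of three nitrogen atoms, N5, N3 and N2. As drawn, N3 bears a positive formal charge and N2, the terminal nitrogen, a negative one. The alkyne `C[C:1]#[C:6]Br` has its triple bond between C1 and C6. The right side holds a single molecule, `C[c:1]1[c:6](Br)[n:2][n:3][n:5]1-c1cccc(Cl)c1`, which contains all the atoms of the two molecules on the left. Its new five-membered ring consists of three nitrogen atoms and two carbon atoms, and the drawing gives it no formal charge. Two bonds are new on the product side: N5-C1 joins the nitrogen bearing the aryl ring to the carbon bearing the methyl group, and N2-C6 joins the terminal nitrogen to the carbon bearing the bromine atom. No bond is gone as drawn. C1-C6, a triple bond in the alkyne, stands in the product as a ring bond, and N3-N2, a double bond in the azide, is also a ring bond there. The class is one in which two molecules become one; both reaction energies are taken between the separate, relaxed molecules of the two sides, the reactant side's energy being taken off the product side's; a single level serves throughout, B3LYP-D3(BJ)/def2-SVP in the gas phase, for geometries and harmonic frequencies too; free energies are for ideal gases at 298.15 K, each species at 1 atm. The electronic reaction energy of this step, -72.1 kcal/mol, becomes -55.0 kcal/mol in free energy: the correction amounts to +17.1 kcal/mol. Two molecules end as one, so free motion has turned into vibration: the entropy term alone comes to +14.1 kcal/mol; the rest of the correction, +3.0 kcal/mol, is zero-point energy and thermal enthalpy. Across all classes, over 22,021 computed steps in which two molecules become one (none larger than 28 non-hydrogen atoms), the middle one of the corrections is +18.1 kcal/mol; four in five stay between +16.1 kcal/mol and +19.7 kcal/mol; a step of an unknown class can go by this: add 18.1 kcal/mol to its electronic reaction energy, give or take 2.0 kcal/mol. The margin is too narrow for some kinds of joining, though, whose correction is only about 15 kcal/mol. In this one class 427 steps are counted: median correction +18.3 kcal/mol, four fifths of them between +16.9 kcal/mol and +19.8 kcal/mol; this step lies inside that range. For a further step of the class: add 18.3 kcal/mol to its electronic reaction energy to obtain the one in free energy; margin 1.5 kcal/mol (how far that range reaches from its median); it is the correction's spread that the margin measures: how accurate the reaction energy is at this level is another matter. Here the rule by the count of molecules yields -54.0 kcal/mol and the calculation -55.0 kcal/mol: a gap of 1.0 kcal/mol, inside that rule's margin of 2.0 kcal/mol. The class's rule yields -72.1 kcal/mol plus 18.3 kcal/mol, that is -53.8 kcal/mol, and leaves 1.2 kcal/mol to the computed -55.0 kcal/mol: inside the class's margin of 1.5 kcal/mol; on this step the rule by the count of molecules is the closer of the two.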